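`CC[C:6](=[CH2:9])[CH:2]=[O:5].C1C[CH:4]=[CH:7]1>>CC[C:6]1=[CH:2][O:5][C@H:4]2CC[C@H:7]2[CH2:9]1`

`Cl[C:6](=[CH2:9])[CH:2]=[O:5].C1C[CH:4]=[CH:7]1>>Cl[C:6]1=[CH:2][O:5][C@@H:4]2CC[C@@H:7]2[CH2:9]1`

Each of the two reactions drawn here, read from left to right, is a hetero-Diels-Alder reaction of a heterodiene with an alkene.

The single change between the two structures is the group on C6: the ethyl member carries an ethyl group on that carbon, the chloro member a chlorine atom. Each heterodiene is an unsaturated aldehyde, a chain of four atoms in which the terminal methylene carbon C9 is double-bonded to C6, C6 is singly bonded to the aldehyde carbon C2, and C2 is double-bonded to the oxygen O5. The alkene in both members is cyclobutene, with C7 and C4 as the two carbons of its double bond. Two bonds form, C9-C7 and O5-C4. C9-C6 drops to a single bond, C2-O5 drops to a single bond, C7-C4 drops to a single bond, and C6-C2 rises to a double bond. The varied group sits on an inner carbon of the heterodiene: C6 takes part in neither new bond, and it stands directly next to C9, an atom of the new C9-C7 bond. Each product is a bicycle, a six-membered ring of O5, C2, C6, C9, C7 and C4 fused through C7 and C4 to a four-membered ring, with the ethyl group or the chlorine atom on C6, now a carbon of the double bond in the six-membered ring.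

A barrier means, for both members, the height above the separated molecules; one set of geometries, from the gas phase, serves both media; gaps of 1.0 kcal/mol or less are left uncalled; all barriers here are electronic energies from one level, B3LYP-D3(BJ)/def2-SVP. Each member's transition state is the exo one; the endo paths are not compared here.

The ethyl member comes to a barrier of 17.0 kcal/mol in the gas phase, the chloro member to one of 12.9 kcal/mol: the two lie 4.1 kcal/mol apart, and the chloro member has the lower barrier.

For the ethyl member the barrier in a conductor-like polarizable continuum model of toluene is 17.5 kcal/mol, for the chloro member it is 13.0 kcal/mol: the two lie 4.5 kcal/mol apart, and the chloro member has the lower barrier.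

With the change of medium the ethyl member's barrier moves by +0.5 kcal/mol and the chloro member's by +0.1 kcal/mol; the gap, the chloro member's barrier less the ethyl member's, goes from -4.1 kcal/mol to -4.5 kcal/mol: a move of 0.4 kcal/mol.

Over 110 counted pairs, made of 138 reactions of this class, a gap moves by 0.2 kcal/mol in the median where a barrier moves by 0.5 kcal/mol (sizes alone), and by 0.6 kcal/mol or less in eight pairs of ten; among the 65 pairs with a called gap in the gas phase the order is the same in the conductor-like model of toluene for 63, the other way round for none and too close to call for 2; the count takes in this pair too.

Where a further pair of the class comes in, the gap in the conductor-like model of toluene is usually found within 0.6 kcal/mol of the gap in the gas phase; against a gap's 0.2 kcal/mol, a barrier's own median move is 0.5 kcal/mol: twice as much or more; these numbers leave aside how near the continuum model comes to the truth.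

Here the gap moves by 0.4 kcal/mol, which is within the allowance of 0.6 kcal/mol; the order of the two holds, with the chloro member the lower in the gas phase as in the conductor-like model of toluene.

How often such an estimate holds was counted on some computed cases of the class; for further cases it may hold less often.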